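Two small molecules meet in `CC(=O)[C:7]#[N+:1][O-:4].C[N:3]=[CH2:2]>>CC(=O)[C:7]1=[N:1][O:4][CH2:2][N:3]1C`. On the left, an acetyl group sits on C7, the carbon bonded to N1, which bears a formal positive charge; N1 in turn carries O4, with a formal negative charge. In the partner, a methyl group sits on N3, and C2 at the other end of the double bond is a bare methylene end. As drawn, from left to right, this step is a 1,3-dipolar cycloaddition of a nitrile oxide to an imine. Two bonds form, C7-N3 and O4-C2. N3-C2 drops to a single bond, and C7-N1, drawn triple on the left, is drawn double on the right. The product holds a ring of five atoms, and the acetyl and methyl groups stay on their atoms.

What is the height of the saddle point between these two sides? One saddle point can carry several barrier numbers, each correct for its own choice of energy, zero, level and medium. How far does the number move when the method changes on the same geometries, and how far when a continuum solvent surrounds the molecules?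

The level is ωB97M-V/def2-TZVP//B3LYP-D3(BJ)/def2-SVP in the gas phase, the energies are given in electronic energy and a barrier is counted from the separated molecules, unless something else is named. For this saddle point the calculation gives a 9.7 kcal/mol barrier at ωB97M-V/def2-TZVP//B3LYP-D3(BJ)/def2-SVP in the gas phase, in electronic energy, above the separated molecules. The other methods stand beside it: level after level on the same structures (the saddle point and the minima on both sides, from B3LYP-D3(BJ)/def2-SVP), the barrier in electronic energy above the separated molecules in the gas phase reads 5.1 kcal/mol at B3LYP-D3(BJ)/def2-SVP, 4.3 kcal/mol at B3LYP-D3(BJ)/6-31G(d), 9.5 kcal/mol at M06-2X/6-311+G(d,p), 11.4 kcal/mol at ωB97X-D/def2-TZVP and 9.7 kcal/mol at ωB97M-V/def2-TZVP. Each shift is taken against the level that produced the geometry. For a change of basis set alone, going from B3LYP-D3(BJ)/def2-SVP to B3LYP-D3(BJ)/6-31G(d)//B3LYP-D3(BJ)/def2-SVP, in electronic energy in the gas phase, moves the barrier, counted from the separated molecules, by 0.8 kcal/mol: the two values count as about the same. With a new functional and a new basis set, going from B3LYP-D3(BJ)/def2-SVP to M06-2X/6-311+G(d,p)//B3LYP-D3(BJ)/def2-SVP, in electronic energy in the gas phase, raises the barrier, counted from the separated molecules, by 4.4 kcal/mol. A further functional with its own basis set completes the series: going from B3LYP-D3(BJ)/def2-SVP to ωB97X-D/def2-TZVP//B3LYP-D3(BJ)/def2-SVP, in electronic energy in the gas phase, raises the barrier, counted from the separated molecules, by 6.3 kcal/mol.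

What does a surrounding medium do at the level of the geometry? Two continuum treatments of one solvent come next: going from the gas phase to a conductor-like polarizable continuum model of acetonitrile at B3LYP-D3(BJ)/def2-SVP, in electronic energy, moves the barrier, counted from the separated molecules, by 0.3 kcal/mol: the two values count as about the same, and going from the gas phase to the SMD (solvation model based on density) continuum model of acetonitrile at B3LYP-D3(BJ)/def2-SVP, in electronic energy, moves the barrier, counted from the separated molecules, by 0.1 kcal/mol: the two values count as about the same. A second solvent, treated in both ways, closes the comparison: going from the gas phase to a conductor-like polarizable continuum model of toluene at B3LYP-D3(BJ)/def2-SVP, in electronic energy, moves the barrier, counted from the separated molecules, by 0.2 kcal/mol: the two values count as about the same, and going from the gas phase to the SMD (solvation model based on density) continuum model of toluene at B3LYP-D3(BJ)/def2-SVP, in electronic energy, moves the barrier, counted from the separated molecules, by 0.1 kcal/mol: the two values count as about the same.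

The path leads from the two open molecules to the ring. The step shows a reaction energy of -28.4 kcal/mol at B3LYP-D3(BJ)/def2-SVP in the gas phase, in electronic energy, between the minima at the two ends of the path. The step shows a reaction energy of -36.1 kcal/mol at ωB97M-V/def2-TZVP//B3LYP-D3(BJ)/def2-SVP in the gas phase, in electronic energy, between the minima at the two ends of the path.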